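On seeing `CC1=CC(C)(C)C=C1` the forecaster thought of a ring closure inside a five-membered diene ring. In the labelled drawing `CC1(C)[CH:9]=[CH:2][C:7](C)=[CH:3]1` the carbon that bears two methyl groups is bonded to both C9 and C3. In the product `CC1(C)[CH:9]2[CH:2]=[C:7](C)[CH:3]12` these two carbons are bonded to each other, so a three-membered ring stands fused to a four-membered one. C3-C9 forms. C7-C3 drops to a single bond, C9-C2 drops to a single bond, and C7-C2 rises to a double bond.

What would have to be known to name a barrier from this alone? The forecaster reasoned that the bridge through the dimethyl carbon would force the two ends of the diene to turn in opposite senses. It reasoned that this mode of closure should be electronically unfavourable for a system of four pi electrons, so the barrier should stand above that of an ordinary allowed pericyclic step. The forecaster judged that the small fused rings of the product should cost energy against a conjugated diene, so the step should run against the energy. From there the forecaster inferred that the transition state should look like the product, and it expected the new bond to be largely made there. For the distance between C3 and C9 at the saddle point it expected a value beyond a finished single bond but inside van der Waals contact. The forecaster thought that the methyl groups would ease the closure only slightly.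

Is there one saddle point, and does it belong to this closure? In the calculation the path runs in one stage, and the saddle point has a single imaginary frequency of 493i cm-1.

How close have the two carbons come there? The optimised structure has C3-C9 at 1.91 Å at the transition state, against C3-C9 at 1.53 Å at the product end of the path. On this distance, the blind forecast of 2.02 Å for C3-C9 at the transition state came out 0.11 Å too long, which counts as a hit.

What does the closure cost? A convention comes before any such figure: energies are given in electronic energy at B3LYP-D3(BJ)/def2-SVP in the gas phase, unless something else is named, and a barrier is counted from the minimum at the reactant end of the path. The two minima are separated by a reaction energy in electronic energy between the minima at the two ends of the path at B3LYP-D3(BJ)/def2-SVP in the gas phase that comes to 43.0 kcal/mol. The climb to the saddle point comes out as an 88.9 kcal/mol barrier in electronic energy above the minimum at the reactant end of the path at B3LYP-D3(BJ)/def2-SVP in the gas phase. The blind forecast of 72.0 kcal/mol for the barrier in electronic energy above the minimum at the reactant end of the path at B3LYP-D3(BJ)/def2-SVP in the gas phase came out 16.9 kcal/mol too low.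

A distance alone does not tell how much bond there is, and for that a measure has to be fixed: the bond orders are of Wiberg's kind, in the IAO basis and the charges are IAO charges. The new contact shows a C3-C9 bond order of 0.32 at the transition state, and C3-C9 stands at 26% of its change in bond order. Around the former diene the calculation finds a C7-C3 bond order of 1.07, a C7-C2 bond order of 1.20 and a C9-C2 bond order of 1.30. Do the two closing carbons stay alike on the way? C3 carries -0.17 e on C3 at the reactant end of the path and 0.09 e on C3 at the transition state. C9 has -0.14 e on C9 at the reactant end of the path and -0.24 e on C9 at the transition state. Where, then, does the saddle point stand along the path? Here the blind forecast that the transition state would be late does not hold: this is an early transition state.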